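A: Our set has three molecules, and each joins a six-membered ring to a five-membered ring through one bond. The first is `[SH:8][c:5]1[n:4]([c:3](nn1)CSCc1cc(c(c(c1)C(C)(C)C)O)C(C)(C)C)-[c:6]1[cH:7]ccc[c:1]1OC`, compound P, where C6 of a benzene ring is bonded to N4 of a triazole ring. A neural network potential named OrbMol v2 supplied both energies and geometries.

B: Then let us read the substituents of compound P. Of the four atoms beside the axis of compound P, C3 bears a methylene carbon, C5 bears a sulfur substituent, C7 bears a hydrogen and C1 bears a methoxy group. The methylene at C3 leads through a sulfur atom to a second methylene and on to a phenol ring with two tertiary butyl groups, while S8 is a thiol sulfur.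

A: The second is `CO[c:13]1ccc[n:11][c:9]1-[n:14]1[cH:12]cn[c:15]1[S@@+:10]([O-])Cc1ccccc1N1CCCCC1`, compound Q, where C9 of a pyridine ring is bonded to N14 of an imidazole ring. Of the four atoms beside the axis of compound Q, C13 bears a methoxy group, N11 is bare, C15 bears a sulfur substituent and C12 bears a hydrogen. S10 carries an oxygen and a benzyl group, and the benzene ring of that benzyl group holds a piperidine ring, attached by its nitrogen, beside the methylene.

B: The third is `c1cc(ccc1)-n1n[c:23](C)[c:18]([c:21]1[O:17]C)-[c:19]1[c:22](ccc[cH:20]1)[CH2:16]OC`, compound R, where C19 of a benzene ring is bonded to C18 of a pyrazole ring. Next to the axis of compound R, C20 bears a hydrogen, C22 bears a methylene carbon, C21 bears a methoxy group and C23 bears a methyl group. The methylene on C22 belongs to a methoxymethyl group, and a phenyl ring sits on the ring nitrogen beside C21.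

A: Each shows a turn about the bond linking two aromatic rings, by way of the flat form. Let us follow compound P along its path.

B: At the top C5 of compound P faces C7 and C3 faces C1. Where C5 of compound P passes C7, S8···H7 closes to 2.16 Å at the top. At the outset the twist of one ring against the other of compound P is about 70°, at the top 4°, at the finish about 60°.

A: Now compound Q takes its turn. Going through the plane brings C15 of compound Q past N11 and C12 past C13. On the edge where C15 of compound Q faces N11, the closest contact at the top is S10···N11 at 2.73 Å. The twist about N14-C9 of compound Q reads 5° at the top, against about 55° at the outset and about 45° at the finish. The group joined through C15-S10 of compound Q turns as well.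

B: Compound R comes last. At the top C22 of compound R faces C21 and C20 faces C23. On the edge where C22 of compound R faces C21, the closest contact at the top is H16···O17 at 2.12 Å. At the top the twist about C19-C18 of compound R comes to 2°; it is about 85° at the outset and about 55° at the finish. A turn about C21-O17 of compound R comes with the motion.

A: How do the three barriers rank?

B: Energies are gas-phase electronic energy, counted from the starting minimum. The computation shows a 20.2 kcal/mol barrier for compound P and a barrier of 4.2 kcal/mol for compound Q. It also gives a climb of 12.4 kcal/mol to the saddle point for compound R. Each barrier comes from one starting conformer only.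

A: Then give me the order in one line.

B: Ranked by rising barrier: compound Q, compound R, compound P.

A: Where does each of the three steps end?

B: The step of compound P ends 5.7 kcal/mol above its start. Counted from the start, the final form of compound Q is 2.8 kcal/mol higher. The step of compound R ends 2.1 kcal/mol above its start.

A: The molecules differ in more than the groups beside the axis. Compound P carries its phenol arm, compound Q its piperidine ring, and compound R its phenyl ring.

B: A single saddle point was computed per molecule, and others may exist. What stands behind the energies?

A: The potential was built to copy ωB97M-V with def2-TZVPD.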